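`[CH2:3]=[N+:4]=[N-:9].c1coc([C:2]#[CH:5])n1>>c1coc([C:2]2=[CH:5][N:9]=[N:4][CH2:3]2)n1`

`[CH2:3]=[N+:4]=[N-:9].FC(F)[C:2]#[CH:5]>>FC(F)[C:2]1=[CH:5][N:9]=[N:4][CH2:3]1`

Each of the two reactions drawn here, read from left to right, is a 1,3-dipolar cycloaddition of a diazo compound to an alkyne.

Diazomethane is the same partner in both the oxazol-2-yl member and the difluoromethyl member: a chain of three atoms, with the methylene carbon C3 joined to the central nitrogen N4, which carries the formal plus charge, and the end nitrogen N9, which carries the formal minus charge. The other partner in each is a terminal alkyne, with the triple bond C2-C5 and one hydrogen on C5. Two bonds form in both reactions: C3-C2 and N9-C5. C3-N4 drops to a single bond, and C2-C5 drops to a double bond. No bond breaks as drawn; the chain of three atoms and the two alkyne carbons close into a ring of five atoms. The one change between the members is the group on C2, an atom that takes on a new bond, so the group sits directly on a reacting atom. In the oxazol-2-yl member that group is an oxazole ring, which holds one oxygen and one nitrogen and is attached through the carbon between them. In the difluoromethyl member it is a carbon bearing two fluorines and one hydrogen. Each product keeps its group on C2, and its ring holds the methylene carbon C3 and a double bond between N4 and N9.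

The kind of energy and the medium stay the same throughout: electronic energy, in the gas phase; one set of geometries, from B3LYP-D3(BJ)/def2-SVP, serves both levels; a gap is called only where it is larger than 1.0 kcal/mol; either member's barrier starts from the separated molecules.

At B3LYP/def2-SVP the calculation gives 13.2 kcal/mol for the oxazol-2-yl member and 12.0 kcal/mol for the difluoromethyl member: the two lie 1.2 kcal/mol apart, and the difluoromethyl member has the lower barrier.

At B3LYP-D3(BJ)/def2-SVP, the oxazol-2-yl member has a barrier of 8.0 kcal/mol and the difluoromethyl member one of 7.1 kcal/mol: 0.9 kcal/mol apart, and so too close to call.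

Going from B3LYP/def2-SVP to B3LYP-D3(BJ)/def2-SVP, the barrier of the oxazol-2-yl member moves by -5.2 kcal/mol, that of the difluoromethyl member by -4.9 kcal/mol: the gap (the difluoromethyl member's barrier less the oxazol-2-yl member's) goes from -1.2 kcal/mol to -0.9 kcal/mol and so moves by 0.3 kcal/mol.

For the 407 pairs counted in this class, which 380 reactions make up, the median size of a barrier's move is 7.0 kcal/mol, that of a gap's move 0.7 kcal/mol; 1.7 kcal/mol or less is the move of eight gaps in ten; of the 283 pairs whose gap is called at B3LYP/def2-SVP, the order at B3LYP-D3(BJ)/def2-SVP is the same in 221, the reverse in 13 and too close to call in 49; this pair is one of those counted.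

Turning to a further pair of the class, the gap at B3LYP/def2-SVP stands for the gap at B3LYP-D3(BJ)/def2-SVP, give or take 1.7 kcal/mol in eight cases of ten; the barriers themselves move at least twice as far: 7.0 kcal/mol in the median against 0.7 kcal/mol; how true either level is lies outside these numbers.

With 0.3 kcal/mol, the move of this pair's gap lies within the allowance of 1.7 kcal/mol; and the order that is called at B3LYP/def2-SVP cannot be called at B3LYP-D3(BJ)/def2-SVP.

How often such an estimate holds was counted on some computed cases of the class; for further cases it may hold less often.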